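In `C[C:3]#[N+:4][O-:7].CCS(=O)(=O)[C:5]#[N:6]>>CCS(=O)(=O)[c:5]1[o:7][n:4][c:3](C)[n:6]1`, a methyl group sits on C3 and an ethylsulfonyl group sits on C5, and these are the only substituents at the reacting atoms. As drawn, from left to right, this step is a 1,3-dipolar cycloaddition of a nitrile oxide to a nitrile.

The molecule on the left, `C[C:3]#[N+:4][O-:7]`, offers a chain of three reacting atoms: C3, N4 and O7. C3 carries the methyl group and is joined to N4 by a triple bond. N4 carries the formal positive charge, and O7, bonded to N4 alone, carries the formal negative charge. Its partner, `CCS(=O)(=O)[C:5]#[N:6]`, has its reacting atoms in the cyano group: C5 is triple-bonded to N6, and N6 is a terminal atom with no substituent. The one other neighbour of C5 is the sulfur of the sulfonyl group. That sulfur also bears two oxygens and the ethyl group.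

Two new bonds join the ends of the three-atom chain to the two atoms of the cyano group. C3-N6 forms between the carbon with the methyl group and the nitrogen of the cyano group. O7-C5 forms between the oxygen and the carbon with the sulfonyl group. In `CCS(=O)(=O)[c:5]1[n:6][c:3](C)[n:4][o:7]1` these two bonds close a five-membered ring, which runs C5, O7, N4, C3, N6. With that ring written in alternating bonds, C3-N4 and N6-C5 are double bonds, where both were triple in the reactants, and the formal charges are gone. C3 now bears the methyl group and N6, and C5 bears the sulfonyl group, O7 and N6.

Electronic energies in the gas phase, barriers from the separated molecules; both levels on geometries from B3LYP-D3(BJ)/def2-SVP. Between B3LYP-D3(BJ)/def2-SVP and B3LYP-D3(BJ)/def2-TZVP this step's barrier moves by +3.2 kcal/mol: from 4.1 kcal/mol to 7.3 kcal/mol. Eight of ten of the 63 steps of its class computed alike show a move between +1.9 kcal/mol and +3.4 kcal/mol, with a median of +2.6 kcal/mol: this step lies inside that span. For a next step of this class computed alike: add the class's median to the barrier at B3LYP-D3(BJ)/def2-SVP and allow for 0.8 kcal/mol: in eight of ten or more of these steps the sum lay that near the barrier at B3LYP-D3(BJ)/def2-TZVP. This step's own sum, 6.7 kcal/mol, misses its barrier at B3LYP-D3(BJ)/def2-TZVP by 0.6 kcal/mol: within the allowance; with nothing added the two barriers lie 3.2 kcal/mol apart; this step is itself among the 63 steps counted.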